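These notes follow one new bond to palladium and one broken bond at boron: `[Pd+:2]([c:6]1c2ccc(N/C(=C3\C(=O)OC(C)=CC3=O)C)cc2nn1CC)(<-[P:1](C(C)(C)C)(C(C)(C)C)C(C)(C)C)<-[OH:4][B-:5]1([c:3]2ccc(F)cc2)OCCO1>>[Pd:2](<-[P:1](C(C)(C)C)(C(C)(C)C)C(C)(C)C)([c:3]1ccc(cc1)F)([c:6]1n(nc2cc(ccc12)N/C(C)=C1/C(=O)C=C(OC1=O)C)CC)<-[OH:4][B:5]1OCCO1` Pd2-C3 forms and C3-B5 breaks. The step is the transmetalation of an aryl boronate to palladium. Now the inventory. The neural network potential OrbMol v2 gave the energies and coordinates. Pd2 carries tri-tert-butylphosphine through P1. Pd2 also holds C6, a carbon in a five-membered ring with two adjacent nitrogens, fused to a benzene ring, with an ethyl group on the nitrogen beside C6. That benzene ring carries an amino link to a six-membered oxygen-containing ring with two carbonyl groups. The hydroxyl oxygen O4 links Pd2 to B5. B5 sits in a five-membered ring with two oxygens and an ethylene bridge, and it also holds C3 of the fluorophenyl group, the group that moves. The drawing leaves it out, but C3 bridges B5 and Pd2 from the start.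

Questions for the drawing: how far has the fluorophenyl group travelled at the top of the barrier, how is palladium arranged there, and what happens at boron? Pd2-C3 is 2.14 Å at the top of the barrier, against 2.34 Å in the starting form and 2.03 Å in the final form. C3-B5 is 1.64 Å in the starting form and 1.91 Å at the top of the barrier, and in the starting form the angle Pd2-C3-B5 is 84°, at the top of the barrier 77°. Around Pd2, C3 faces P1 and O4 faces C6 at the top of the barrier. Pd2-O4 is 2.13 Å in the starting form and 2.18 Å at the top of the barrier, while Pd2-C6 stays at 1.96 Å throughout. Pd2-P1 goes from 2.35 Å through 2.39 Å at the top of the barrier to 2.48 Å. At boron, in the starting form the sum of the three oxygen-boron-oxygen angles at B5 is 325°, at the top of the barrier 339°, in the final form 360°.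

In the final drawing, Pd2 holds both aryl groups, P1 and O4, and B5 keeps O4 and its ring oxygens. The potential stands in for ωB97M-V with def2-TZVPD. Now the energies. Gas-phase electronic energy is meant, measured from the starting minimum. The forward step has a 6.8 kcal/mol barrier. The path began from one starting conformer. Counted from the start, the final form is 6.5 kcal/mol lower, and the profile gives a barrier of 13.3 kcal/mol for the way back. Only this step of the coupling was computed, starting from the bound boronate.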